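`COC(=O)Oc1cn[c:4]([N:7]=[N+:3]=[N-:8])[n:1]c1`

C4 of the pyrimidine ring carries the azide group and stands between two ring nitrogens: N1 and a second nitrogen that bears no label. The azide is attached through N7, runs on to the central N3 and ends at N8. As drawn, N3 holds the formal positive charge and N8 the formal negative one. N1 carries no substituent; its two neighbours are C4 and a ring carbon bearing a hydrogen. The one other group on the ring is a methyl carbonate, joined through an oxygen atom to the ring carbon opposite C4, and a carbon bearing a hydrogen stands on each side of that position. The whole starting molecule is `COC(=O)Oc1cnc(N=[N+]=[N-])nc1`, with its reacting atoms labelled in `COC(=O)Oc1cn[c:4]([N:7]=[N+:3]=[N-:8])[n:1]c1`.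

The change takes place within this one molecule, `COC(=O)Oc1cn[c:4]([N:7]=[N+:3]=[N-:8])[n:1]c1>>COC(=O)Oc1cn[c:4]2[n:7][n:3][n:8][n:1]2c1`. The end of the azide chain closes onto the ring nitrogen: the new bond N1-N8 forms. As drawn, no bond between two atoms breaks. C4-N7, drawn as a single bond in the azide, gains double-bond character.

The product, `COC(=O)Oc1cn[c:4]2[n:7][n:3][n:8][n:1]2c1`, is bicyclic and is drawn with no formal charges. A five-membered ring of four nitrogens and one carbon is fused to the six-membered ring of the starting molecule. The new ring runs through C4, N7, N3, N8 and N1, and the two rings share C4 and N1. The nitrogen without a label remains a ring atom bonded to C4. The methyl carbonate group stays unchanged on its carbon, which now belongs to the six-membered ring of the fused system.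

This reaction's class has a card, which rests on 38 reactions of our own computing; each is, as drawn, an azide-tetrazole ring closure, and has a path that joins its two ends; all of them start from a 2-azidopyrimidine with a group at position 5. Energies are electronic energies at ωB97M-V/def2-TZVP//B3LYP-D3(BJ)/def2-SVP in the gas phase; a barrier counts from the minimum at the reactant end of the path. Eight of ten barriers of the card lie between 23.9 kcal/mol and 24.5 kcal/mol; the median is 24.2 kcal/mol. How far such an estimate carries, the members show: left out in turn and given the median of the others, they are missed by 0.2 kcal/mol on the mean; for 100% of them the estimate lies within two kcal/mol. Left out in its turn, this reaction is given 24.1 kcal/mol. The barrier from the calculation itself is 24.9 kcal/mol. That lies over the upper end of the span of the card's middle eight tenths. At 0.8 kcal/mol too low, the estimate's miss is larger than the card's mean error of 0.2 kcal/mol. At the saddle point, for N1-N8 eight of ten of the card's reactions have 1.93 Å to 1.94 Å, the card estimates 1.93 Å, and the calculation gives 1.94 Å. Judged by how far the bond changes have come, the transition state is early.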